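`c1ccc([C:4]([CH:6]=[C:2]=[O:7])=[O:8])cc1.CS[C:5]#[CH:3]>>CS[c:5]1[o:8][c:4](-c2ccccc2)[cH:6][c:2](=[O:7])[cH:3]1`

`c1ccc([C:4]([CH:6]=[C:2]=[O:7])=[O:8])cc1.CO[C:5]#[CH:3]>>CO[c:5]1[o:8][c:4](-c2ccccc2)[cH:6][c:2](=[O:7])[cH:3]1`

The two reactions drawn here belong to one class: read from left to right, each is a [4+2] cycloaddition of an alpha-oxoketene with an alkyne to a 4H-pyran-4-one.

The methylthio member and the methoxy member share one ketene partner, `c1ccc([C:4]([CH:6]=[C:2]=[O:7])=[O:8])cc1`. In it, C4 carries a phenyl ring and the ketone oxygen O8. C4 is joined through C6, which bears one hydrogen, to the ketene carbon C2, and O7 sits on the end of C2. The other partner in each member is a terminal alkyne: C3 bears one hydrogen and is triple-bonded to C5. Two bonds form in both reactions, O8-C5 and C2-C3, and no atom parts from its neighbour. The remaining changes are shifts within the chain. O8-C4 drops to a single bond, C4-C6 rises to a double bond, C6-C2 drops to a single bond, and the triple bond C5-C3 ends as a double bond.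

The one group that is changed stands on C5. The methylthio member has a sulfur atom there, carrying a methyl group, and the methoxy member has an oxygen atom there, carrying a methyl group. C5 gains a bond in the reaction, which places the group directly on a reacting atom. The products are `CS[c:5]1[cH:3][c:2](=[O:7])[cH:6][c:4](-c2ccccc2)[o:8]1` from the methylthio member and `CO[c:5]1[cH:3][c:2](=[O:7])[cH:6][c:4](-c2ccccc2)[o:8]1` from the methoxy member. Each has a ring of six atoms, one of them oxygen. In each product, the changed group sits on the ring carbon C5 beside O8, the phenyl ring sits on C4 at the other side of O8, and C2 carries O7 as a ketone.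

The numbers compared are electronic energies in the gas phase; either member's barrier starts from the separated molecules; each structure is the one optimised at B3LYP-D3(BJ)/def2-SVP, whatever the level of its energy; two barriers that lie 1.0 kcal/mol or less apart count as too close to call.

At B3LYP-D3(BJ)/def2-SVP one finds a barrier of 5.2 kcal/mol for the methylthio member and of 3.0 kcal/mol for the methoxy member; between the two lies a gap of 2.2 kcal/mol, the methoxy member being the lower.

At ωB97M-V/def2-TZVP the calculation gives 13.2 kcal/mol for the methylthio member and 9.9 kcal/mol for the methoxy member, a gap of 3.3 kcal/mol with the methoxy member as the lower.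

Between B3LYP-D3(BJ)/def2-SVP and ωB97M-V/def2-TZVP the two barriers move by +8.0 kcal/mol (the methylthio member) and +6.9 kcal/mol (the methoxy member); the methoxy member's barrier less the methylthio member's makes a gap of -2.2 kcal/mol before the change and of -3.3 kcal/mol after, a move of 1.1 kcal/mol.

With 299 pairs of 216 reactions of this class counted, a barrier's move has a median size of 7.6 kcal/mol, a gap's move one of 0.5 kcal/mol, and eight of ten gaps move by no more than 0.9 kcal/mol; where the gap is called at B3LYP-D3(BJ)/def2-SVP, in 196 pairs, the order holds at ωB97M-V/def2-TZVP in 168, turns in none and is too close to call in 28; this pair is one of those counted.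

As for a further pair of this class, carry the gap over from B3LYP-D3(BJ)/def2-SVP to ωB97M-V/def2-TZVP unchanged and allow 0.9 kcal/mol, which covers eight cases of ten; against a gap's 0.5 kcal/mol, a barrier's own median move is 7.6 kcal/mol: twice as much or more; these numbers are on the change of level alone, not on how true either level is.

For this pair the gap's move is 1.1 kcal/mol: beyond the 0.9 kcal/mol of eight in ten; the methoxy member has the lower barrier at B3LYP-D3(BJ)/def2-SVP and at ωB97M-V/def2-TZVP alike: the order holds.

How often such an estimate holds was counted on some computed cases of the class; for further cases it may hold less often.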